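`N#Cc1ccc([C:8]([CH:2]=[CH2:4])=[N+:5]=[N-:9])cc1`

What has to happen at C4-N9, C2-C8, C4-C2 and N5-N9 in `N#Cc1ccc([C:8]([CH:2]=[CH2:4])=[N+:5]=[N-:9])cc1>>N#Cc1ccc([C:8]2=[CH:2][CH2:4][N:9]=[N:5]2)cc1`?

As drawn, from left to right, this step is a 1,5-electrocyclisation of a vinyldiazo compound to a 3H-pyrazole.

The bond to be made is C4-N9, and it is the one bond of the step that joins two atoms unbonded in the reactant. No bond between neighbouring atoms is lost as drawn. The reactant holds an open chain of five atoms, read as C4, C2, C8, N5, N9. C4 is a terminal methylene carbon, doubly bonded to C2. C2 bears one hydrogen and is singly bonded to C8. C8 is the diazo carbon, doubly bonded to N5, and N5 is doubly bonded to N9. N5 carries the formal positive charge and N9 the formal negative charge. C4 and N9 are the two ends of the chain.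

C4-N9 forms and closes the chain. C2-C8 rises to a double bond, and C4-C2 drops to a single bond. C8 keeps N5 as its neighbour, now through a single bond. N5-N9 is drawn as a double bond on both sides of the arrow. C8 also bears a benzene ring with a cyano group para to C8, and the drawn step changes no bond in this aryl group. No hydrogen changes its atom: C2 keeps one and C4 keeps two.

New in the product is a five-membered ring of C8, C2, C4, N9 and N5, free of formal charges, in which C4 is a methylene carbon between C2 and N9 and C8 bears the aryl group.

Counted from the reactant at its lowest located minimum; in this class one molecule passes through the saddle point; all at B3LYP-D3(BJ)/def2-SVP in the gas phase, the geometries and harmonic frequencies too.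

Vibrations keep half a quantum each even at absolute zero: the zero-point energy; its change on the way to the saddle point goes into the barrier.

A correction of -0.9 kcal/mol leads from 24.1 kcal/mol in electronic energy to 23.2 kcal/mol with zero-point energy.

57 reactions of the class are counted: their median correction is -1.0 kcal/mol, and four of five run from -1.2 kcal/mol to -0.8 kcal/mol.

A margin of 0.2 kcal/mol around the electronic barrier less 1.0 kcal/mol took in at least four in five of these reactions: keep it for a further reaction.

Here: 24.1 kcal/mol less 1.0 kcal/mol leaves 23.1 kcal/mol, against 23.2 kcal/mol computed: 0.1 kcal/mol apart, inside the margin.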